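How does this tetrazole give up its dinitrogen, bond by bond, and how high is the barrier?

Let us begin with the drawing: `c1ccc(-[c:3]2[n:1][n:7][n:8](-c3ccncc3)[n:9]2)cc1>>c1ccc([C:3]#[N+:9][N-:8]c2ccncc2)cc1.[N:1]#[N:7]`. The ring has five atoms, C3, N1, N7, N8 and N9, joined in that order. C3 carries a phenyl group, and N8 carries a pyridyl group. N1, N7 and N9 carry no group, and N9 sits between the two substituted atoms, C3 and N8.

As drawn, from left to right, this step is a loss of dinitrogen from a 2,5-disubstituted tetrazole to a nitrile imine.

Two bonds break, C3-N1 and N8-N7. That frees N1 and N7 as dinitrogen, with N7-N1 drawn as a triple bond. The other product is a chain: the phenyl group, C3, N9, N8 and the pyridyl group. In it C3-N9 is drawn as a triple bond, N9 bears a formal positive charge, and N8 bears a formal negative one.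

Before any number, consider what a forecaster expected from these structures alone. The forecaster reasoned that the barrier would come from the cost of pulling two ring bonds apart as the ring's delocalization was destroyed. It expected the phenyl and pyridyl groups to ease that cost somewhat. The forecaster reasoned that C3-N1 should stretch first because C3 would gain triple-bond character toward N9 and conjugation with the phenyl ring. It expected N8-N7 to lag and to break as the dinitrogen unit finished forming. The forecaster expected a central transition state because the loss of delocalization and the formation of the products should balance. It expected the path to run in one stage through one transition state.

Now to the calculation. Unless something else is named, an energy here is an electronic energy at B3LYP-D3(BJ)/def2-SVP in the gas phase, and a barrier is counted from the minimum at the reactant end of the path. The bond orders are of Wiberg's kind, in the IAO basis and the charges are IAO charges.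

For C3-N1 and N8-N7, 24% into the stretch of the path in which the bonds change, the electronic energy at B3LYP-D3(BJ)/def2-SVP in the gas phase stands at 25.3 kcal/mol above the minimum at the reactant end of the path; C3-N1 is 1.40 Å long (bond order 1.12), N8-N7 is 1.83 Å long (0.70).

Do these two bonds change together or one after the other? The blind forecast that C3-N1 would change before N8-N7 along the path does not hold: along the path C3-N1 lags behind N8-N7. In figures, N8-N7 reaches half of its change at 29% of the stretch of the path in which the bonds change, and C3-N1 reaches half of its change at 54% of that stretch.

And the shape of the path as a whole? The blind forecast that the path would run in one stage holds: along the path the bonds change in one stage.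

Where does the transition state lie? The transition state comes at 59% of the stretch of the path in which the bonds change. The blind forecast that the transition state would be central does not hold: judged by how far the bond changes have come, the transition state is late.

How high is that saddle point? The calculation finds a 36.9 kcal/mol barrier in electronic energy above the minimum at the reactant end of the path at B3LYP-D3(BJ)/def2-SVP in the gas phase. Beside it stands a 45.2 kcal/mol barrier in electronic energy above the minimum at the reactant end of the path at ωB97M-V/def2-TZVP//B3LYP-D3(BJ)/def2-SVP in the gas phase. The blind forecast of 39.0 kcal/mol for the barrier in electronic energy above the minimum at the reactant end of the path at B3LYP-D3(BJ)/def2-SVP in the gas phase was 2.1 kcal/mol too high.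

Back to C3-N1 and N8-N7: 97% into the stretch of the path in which the bonds change, the electronic energy at B3LYP-D3(BJ)/def2-SVP in the gas phase stands at 24.9 kcal/mol above the minimum at the reactant end of the path; C3-N1 is 2.40 Å long (bond order 0.08), N8-N7 is 2.51 Å long (0.07).

At 97% of that stretch the path is not yet at its end: the energy there lies 9.2 kcal/mol above the minimum at the product end of the path. The calculation gives a reaction energy in electronic energy between the minima at the two ends of the path at B3LYP-D3(BJ)/def2-SVP in the gas phase that comes to 15.7 kcal/mol.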